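`CO/[CH:5]=[CH:9]/[CH:6]=[CH:8]/C.N#C[C:2]#[CH:4]`

On the diene, a methoxy group stands on the end carbon C5 and a methyl group on the opposite end carbon C8; on the alkyne, a cyano group stands on C2, and C4 carries a hydrogen. The reaction as drawn is `CO/[CH:5]=[CH:9]/[CH:6]=[CH:8]/C.N#C[C:2]#[CH:4]>>CO[C@@H:5]1[CH:9]=[CH:6][C@H:8](C)[CH:4]=[C:2]1C#N`. The step drawn here, read from left to right, is a Diels-Alder reaction with an alkyne as the dienophile.

The left side holds two separate molecules. One is an open chain of five carbons with two double bonds, C5-C9 and C8-C6, joined through the single bond C6-C9. The other is a chain of three carbons ending in nitrogen, with the triple bond C4-C2 at one end and the cyano group at the other. The right side holds one molecule, built on a six-membered carbon ring that runs C5, C9, C6, C8, C4, C2. The new bonds are C8-C4 and C5-C2. No bond is lost outright: C5-C9 and C8-C6 each drops to a single bond, C6-C9 rises to a double bond, and C4-C2, triple on the left, is double on the right. C5 and C8 each hold a hydrogen, a substituent and two ring neighbours, and both are drawn as stereocentres. The methoxy and cyano groups stand on adjacent ring atoms, C5 and C2; the methyl group on C8 has the hydrogen-bearing C4 as its neighbour.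

The comparison is of electronic energies in the gas phase; both levels are run on one set of geometries, from B3LYP-D3(BJ)/def2-SVP; by reaction energy is meant the difference between the separate, relaxed molecules of the two sides. For this step the calculation gives a reaction energy of -57.6 kcal/mol at M06-2X/def2-TZVP and of -61.5 kcal/mol at ωB97M-V/def2-TZVP; the shift is -3.9 kcal/mol. Over 121 counted steps of this class, shifts run from -5.1 kcal/mol to -3.3 kcal/mol in eight cases of ten, with a median of -4.1 kcal/mol; among those counted, this step lies inside that span. For a further step of this class, take 4.1 kcal/mol off the value at M06-2X/def2-TZVP, and the result estimates its reaction energy at ωB97M-V/def2-TZVP; the margin is 1.0 kcal/mol, that span's farthest reach from its median; such a margin covers the move from one level to the other and says nothing of the error left at the second. This step by the rule: -57.6 kcal/mol less 4.1 kcal/mol comes to -61.7 kcal/mol; the value computed at ωB97M-V/def2-TZVP is -61.5 kcal/mol; 0.2 kcal/mol apart, inside the margin.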